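Question: for the addition `[CH2:4]=[N+:7]=[N-:5].CC(C)[C:1](C)=[CH2:6]>>CC(C)[C@@:1]1(C)[N:5]=[N:7][CH2:4][CH2:6]1`, how high is the barrier, how long are the two new bonds at the saddle point, and where on the path does that saddle point lie?

The forecaster could see the drawn structures, the list of bonds that change, the method and the medium. It could see no energy, no length and no bond order. Partner A is `[CH2:4]=[N+:7]=[N-:5]`, which bears C4, N5 and N7, and partner B is `[CH2:6]=[C:1](C)C(C)C`, which bears C1 and C6. As drawn, C4-C6 forms and N5-C1 forms, so a ring of five atoms closes in the product `CC(C)[C@:1]1(C)[CH2:6][CH2:4][N:7]=[N:5]1`. C1 carries a methyl group and an isopropyl group. C6 is a plain methylene end.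

The forecaster reasoned that the alkyl groups on the alkene would do nothing to help this particular addition. It thought that the groups on C1 would add some cost, so the barrier should lie above that of a simple terminal alkene. The forecaster argued that joining two free molecules into one would cost freedom of motion, and that this penalty should push the free-energy barrier up further. For the geometry, the forecaster pictured the carbon end of the three-atom partner closing on the open methylene end with the shorter contact. The nitrogen end was expected to stay further from the substituted carbon, so the second contact should be the longer one. The forecaster reasoned that two sigma bonds would replace two pi bonds, that the reaction should therefore release much free energy, and that the saddle point should come early with both new bonds still long.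

Now the calculation, beginning with the geometry. The path runs in one stage, and the saddle point has a single imaginary frequency of 472i cm-1. The reacting atoms form a ring of five atoms there. The optimised structure shows C4-C6 at 2.25 Å at the transition state. On this carbon-carbon contact, the forecast of 2.20 Å for C4-C6 came out 0.05 Å too short, which counts as a hit. The other contact appears as N5-C1 at 2.33 Å. The forecast of 2.55 Å for N5-C1 came out 0.22 Å too long. For scale, the finished ring has C4-C6 at 1.53 Å at the product end of the path and N5-C1 at 1.50 Å.

The next question is what the approach costs. A word on conventions: barriers are counted from the separated molecules; unless something else is named they are given in free energy (harmonic, 1 atm), in the gas phase, at PBE0-D3(BJ)/def2-TZVP//B3LYP-D3(BJ)/def2-SVP. Bending and stretching the two molecules into their shapes at the saddle point is priced separately for each, and the electronic distortion energy of partner B at B3LYP-D3(BJ)/def2-SVP in the gas phase, 7.1 kcal/mol, is smaller than that of partner A, 19.2 kcal/mol. Against this stands an electronic interaction energy of -12.8 kcal/mol between the two distorted partners at the transition state at B3LYP-D3(BJ)/def2-SVP in the gas phase. The result is a barrier of 13.4 kcal/mol in electronic energy above the separated molecules at B3LYP-D3(BJ)/def2-SVP in the gas phase. The overall change comes out as a reaction energy of -21.7 kcal/mol in free energy (harmonic, 1 atm) between the separate, relaxed molecules of the two sides at PBE0-D3(BJ)/def2-TZVP//B3LYP-D3(BJ)/def2-SVP in the gas phase. For the quantity that the question asks about, the calculation finds a barrier of 29.0 kcal/mol in free energy (harmonic, 1 atm) above the separated molecules at PBE0-D3(BJ)/def2-TZVP//B3LYP-D3(BJ)/def2-SVP in the gas phase. As to that height, the blind forecast of 28.0 kcal/mol for the barrier in free energy (harmonic, 1 atm) above the separated molecules at PBE0-D3(BJ)/def2-TZVP//B3LYP-D3(BJ)/def2-SVP in the gas phase came out 1.0 kcal/mol too low, which counts as a hit.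

What remains is the place of the saddle point on the path, which is read from the bonding. Here by bond order is meant the Wiberg bond order in the IAO basis, by charge the IAO charge, at B3LYP-D3(BJ)/def2-SVP. In these terms C4-C6 has covered 35% of the way to its product bond order at the transition state, and N5-C1 has covered 28% of the way to its product bond order. The old multiple bonds are seen as C6-C1 with a bond order of 1.58, C4-N7 with a bond order of 1.31 and N7-N5 with a bond order of 2.27. On average the two forming bonds stand at 32% of their change in bond order. Concerning position, the blind forecast that the transition state would be early holds: this is an early transition state.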